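`O=C(C[C:5](=[O:2])[CH2:4][SiH3:3])C(F)(F)F>>O=C(C[C:5]([O:2][SiH3:3])=[CH2:4])C(F)(F)F`

`COC(=O)CC[C:5](=[O:2])[CH2:4][SiH3:3]>>COC(=O)CC[C:5]([O:2][SiH3:3])=[CH2:4]`

As drawn, from left to right, either reaction is a 1,3-shift of a silyl group from carbon to oxygen.

The two structures differ in one group: the trifluoroacetyl member carries a trifluoroacetyl group where the (methoxycarbonyl)methyl member carries a (methoxycarbonyl)methyl group. Each reactant is a ketone whose carbonyl carbon, C5, bears two carbon arms. One arm is the methylene carbon C4, which holds the silyl group through Si3. The other arm begins with a second methylene carbon, and the changed group stands on that carbon. In the trifluoroacetyl member, this single methylene separates the C5 carbonyl from a second ketone carbonyl, which bears a trifluoromethyl group. In the (methoxycarbonyl)methyl member, two methylene carbons separate the C5 carbonyl from a methyl ester. In both reactions, Si3-O2 forms and Si3-C4 breaks, so the silyl group passes from C4 to O2. C4-C5 rises to a double bond, and C5-O2 drops to a single bond. The changed group is attached one atom away from C5, on the methylene next to it, and its own bonds stay as drawn. Each product is a silyl enol ether with C4 as its terminal methylene carbon.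

Which barrier is the lower is said only for gaps over 1.0 kcal/mol; either member's barrier starts from the reactant at its lowest located minimum; the barriers are given in electronic energy, in the gas phase; no structure is optimised anew for either level: the geometries are those of B3LYP-D3(BJ)/def2-SVP.

The barriers at M06-2X/def2-TZVP are 30.6 kcal/mol for the trifluoroacetyl member and 28.5 kcal/mol for the (methoxycarbonyl)methyl member, a gap of 2.1 kcal/mol with the (methoxycarbonyl)methyl member as the lower.

For the trifluoroacetyl member the barrier at ωB97M-V/def2-TZVP is 29.7 kcal/mol, for the (methoxycarbonyl)methyl member it is 28.1 kcal/mol, a gap of 1.6 kcal/mol with the (methoxycarbonyl)methyl member as the lower.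

The trifluoroacetyl member's barrier moves by -0.9 kcal/mol from M06-2X/def2-TZVP to ωB97M-V/def2-TZVP, the (methoxycarbonyl)methyl member's by -0.4 kcal/mol; taken as the (methoxycarbonyl)methyl member's barrier less the trifluoroacetyl member's, the gap is -2.1 kcal/mol at M06-2X/def2-TZVP and -1.6 kcal/mol at ωB97M-V/def2-TZVP, a move of 0.5 kcal/mol.

Over 196 counted pairs, made of 185 reactions of this class, by size, the median move is 0.6 kcal/mol for a barrier and 0.2 kcal/mol for a gap, and eight gaps of ten move by 0.5 kcal/mol or less; among the 126 pairs with a called gap at M06-2X/def2-TZVP the order is the same at ωB97M-V/def2-TZVP for 118, the other way round for none and too close to call for 8; this pair is among those counted.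

When a further pair of the class is taken up, the gap at ωB97M-V/def2-TZVP is usually found within 0.5 kcal/mol of the gap at M06-2X/def2-TZVP; against a gap's 0.2 kcal/mol, a barrier's own median move is 0.6 kcal/mol: twice as much or more; none of these numbers says how accurate either level is.

Here the gap moves by 0.5 kcal/mol, which is within the allowance of 0.5 kcal/mol; the (methoxycarbonyl)methyl member has the lower barrier at M06-2X/def2-TZVP and at ωB97M-V/def2-TZVP alike: the order holds.

How often such an estimate holds was counted on some computed cases of the class; for further cases it may hold less often.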